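The forecaster could see the structures, the bonds that change, the level and the medium, and it could see no number from the calculation. The reaction as drawn is `CO[C:2]([O:4][C@H:7](c1ccc(F)cc1)[CH:3]=[CH2:6])=[CH2:1]>>CO[C:2](=[O:4])[CH2:1][CH2:6]/[CH:3]=[CH:7]\c1ccc(F)cc1`. The step drawn here, read from left to right, is a Claisen-type [3,3]-sigmatropic rearrangement of an allyl vinyl or allyl aryl ether, sulfide or amine.

Reading the left side, C2 carries the methoxy group and O4, and C1 is the methylene end of that double bond. O4 is joined to C7, which carries the fluorophenyl group. C7 is joined to C3, the inner carbon of the vinyl group, with C6 as its methylene end. C1-C6 forms and O4-C7 breaks, while C2-O4 and C7-C3 rise to double bonds and C1-C2 and C3-C6 drop to single bonds. Counting along the chain, C1, C2, O4, C7, C3 and C6 make a ring of six atoms at the transition state, and its shape is a boat.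

The forecaster reasoned that the methoxy group on C2 should give the oxygen end ester-like stabilization as O4-C7 loosens. It reasoned that the fluorophenyl group on C7 should spread out the positive character developing at that carbon. The forecaster expected both effects to lower the barrier and to keep the forming bond long. The forecaster thought that the boat should cost extra energy through eclipsing along the forming and breaking bonds. The forecaster guessed a figure for the barrier and one for each of the two lengths. With breaking moderately advanced and formation still distant, the forecaster concluded that the transition state would be central.

Energy comes next. The setting, unless another is named: electronic energy, B3LYP-D3(BJ)/def2-TZVP//B3LYP-D3(BJ)/def2-SVP, the gas phase, with a barrier measured from the reactant at its lowest located minimum. The step has to pass a barrier of 20.2 kcal/mol in electronic energy above the reactant at its lowest located minimum at B3LYP-D3(BJ)/def2-TZVP//B3LYP-D3(BJ)/def2-SVP in the gas phase. The blind forecast of 25.0 kcal/mol for the barrier in electronic energy above the reactant at its lowest located minimum at B3LYP-D3(BJ)/def2-TZVP//B3LYP-D3(BJ)/def2-SVP in the gas phase turned out 4.8 kcal/mol too high. The full step carries a reaction energy that comes to -37.0 kcal/mol in electronic energy between the reactant and the product, each at its lowest located minimum at B3LYP-D3(BJ)/def2-TZVP//B3LYP-D3(BJ)/def2-SVP in the gas phase. The path has a single stage.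

Geometry is the next question, starting with the carbon-carbon bond that closes the ring. The end point for this bond is C1-C6 at 1.54 Å at the product end of the path. The optimised structure then has C1-C6 at 2.66 Å at the transition state. The forecast of 2.45 Å for C1-C6 turned out 0.21 Å too short. The carbon-oxygen bond that breaks starts as O4-C7 at 1.43 Å at the reactant end of the path. Next comes O4-C7 at 1.90 Å at the transition state. The forecast of 2.05 Å for O4-C7 turned out 0.15 Å too long, which counts as a hit.

The bond orders are of Wiberg's kind, in the IAO basis and the charges are IAO charges, at B3LYP-D3(BJ)/def2-SVP. How far have the bonds come at this point? The two bonds drawn as forming and breaking show a bond order of 0.19 for C1-C6 at the transition state and a bond order of 0.45 for O4-C7. C1-C6 has covered 19% of the way to its product bond order, and O4-C7 has covered 51% of the way to its product bond order. The two forming and breaking bonds have made 35% of their change in bond order on average. Elsewhere in the ring the structure carries a bond order of 1.30 for C2-O4 and a bond order of 1.26 for C7-C3. Alongside them stand a bond order of 1.52 for C1-C2 and a bond order of 1.67 for C3-C6. Along the path O4-C7 changes before C1-C6, with a synchronicity of 0.54 at the transition state. The blind forecast that the transition state would be central does not hold: the transition state is early.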